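`CCC[N-:6]/[N+:7](C)=[N:8]/C.Cl[C:4]#[CH:9]`

Start with what hangs on the atoms that react. A propyl group sits on N6, methyl groups sit on N7 and N8, a chlorine sits on C4 and a hydrogen sits on C9: `CCC[N-:6]/[N+:7](C)=[N:8]/C.Cl[C:4]#[CH:9]>>CCC[N:6]1[N:7](C)[N:8](C)[C:4](Cl)=[CH:9]1`.

As drawn, from left to right, this step is a 1,3-dipolar cycloaddition of an azimine to an alkyne.

Two molecules stand on the left. The azimine is an open chain of three nitrogens, N6, N7 and N8, with a formal negative charge on N6, a formal positive charge on N7 and a double bond between N7 and N8. The alkyne is chloroacetylene, a two-carbon molecule with a triple bond between C4 and C9. One neutral molecule stands on the right, a five-membered ring made of three nitrogens in a row and two carbons. No atom leaves, and no bond is lost outright. The new bonds are N8-C4 and N6-C9: the chain end with the negative charge bonds to the carbon with the hydrogen, and the other chain end bonds to the carbon with the chlorine. N8-N7 drops to a single bond. C4-C9 is a double bond in the product. Both formal charges of the azimine are gone on the product side, and each ring nitrogen carries three single bonds.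

All energies are electronic energies in the gas phase; reaction energies are differences between the separate, relaxed molecules of the two sides; one set of geometries, optimised at B3LYP-D3(BJ)/def2-SVP, serves both levels. This step's reaction energy is -51.2 kcal/mol at B3LYP/def2-SVP and -59.2 kcal/mol at B3LYP-D3(BJ)/def2-SVP: the reaction energy shifts by -8.0 kcal/mol. Among the 413 steps counted for this class, the median shift is -8.1 kcal/mol, with eight of ten between -9.8 kcal/mol and -6.8 kcal/mol; this step, one of those counted, lies inside that span. On a further step of the class, take 8.1 kcal/mol off the value at B3LYP/def2-SVP, and the result estimates its reaction energy at B3LYP-D3(BJ)/def2-SVP, give or take 1.7 kcal/mol (how far the span above reaches from its median); the margin tells how well the one level can stand in for the other in this class, not how accurate either is. Worked on this step, -51.2 kcal/mol less 8.1 kcal/mol makes -59.3 kcal/mol; the value computed at B3LYP-D3(BJ)/def2-SVP is -59.2 kcal/mol, a gap of 0.1 kcal/mol, inside the margin.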